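Start with what the drawing alone can show: `C1CC1[N+:1](=[CH2:7])[O-:6].C[C:9](C)=[N:8]CC#N>>C[C:9]1(C)[O:6][N:1](C2CC2)[CH2:7][N:8]1CC#N`. On the left, N1 carries a cyclopropyl group and is bonded to O6 and to the methylene carbon C7; N1 bears the positive formal charge and O6 the negative one. In the partner, C9 carries two methyl groups and is doubly bonded to N8, and N8 carries the cyanomethyl group. As drawn, from left to right, this step is a 1,3-dipolar cycloaddition of a nitrone to an imine.

Two bonds form, C7-N8 and O6-C9. C7-N1 drops to a single bond, and N8-C9 drops to a single bond. The drawn product has a ring of five atoms: O6, N1, C7, N8 and C9. The saddle point between the two ends is endo.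

None of this gives a height. What has to be known before anyone quotes "the barrier"? How high is the saddle point, counted from where, and what becomes of the number when the energy method is changed?

Any number needs its convention stated: unless something else is named, an energy here is an electronic energy at ωB97M-V/def2-TZVP on geometries from B3LYP-D3(BJ)/def2-SVP in the gas phase and a barrier is counted from the separated molecules. The calculation gives a barrier of 12.2 kcal/mol at ωB97M-V/def2-TZVP//B3LYP-D3(BJ)/def2-SVP in the gas phase, in electronic energy, above the separated molecules.

A sceptic asks next about the zero. The two partners also meet in a complex, a minimum at the reactant end of the path and a starting point of its own. What does the same saddle point look like from there? Counted that way, the step has a barrier of 21.0 kcal/mol at ωB97M-V/def2-TZVP//B3LYP-D3(BJ)/def2-SVP in the gas phase, in electronic energy, above the complex of the two partners. And how far apart do the two zeros lie on the level that produced the geometries? Counted from the complex of the two partners the barrier in electronic energy at B3LYP-D3(BJ)/def2-SVP in the gas phase is 11.8 kcal/mol higher than counted from the separated molecules. The depth of the complex is no sharp number here: in a double-zeta basis close partners borrow each other's basis functions, and that lowers both the complex and the transition state by a few kcal/mol against the separated molecules.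

Each of these counts has to be quoted with its zero attached. Now keep the structures and change the method of the energy alone. What does each method give? Keeping the structures of the saddle point and of the minima on both sides as B3LYP-D3(BJ)/def2-SVP gave them, the barrier in electronic energy above the separated molecules in the gas phase is 6.7 kcal/mol at B3LYP-D3(BJ)/def2-SVP, 17.6 kcal/mol at B3LYP/6-31G(d), 10.8 kcal/mol at M06-2X/6-311+G(d,p), 12.6 kcal/mol at ωB97X-D/6-311+G(d,p) and 12.2 kcal/mol at ωB97M-V/def2-TZVP. How far does each one stand from the level of the geometries? Taking them in turn, in electronic energy in the gas phase, the change from B3LYP-D3(BJ)/def2-SVP to B3LYP/6-31G(d)//B3LYP-D3(BJ)/def2-SVP raises the barrier, counted from the separated molecules, by 10.9 kcal/mol. Next, in electronic energy in the gas phase, the change from B3LYP-D3(BJ)/def2-SVP to M06-2X/6-311+G(d,p)//B3LYP-D3(BJ)/def2-SVP raises the barrier, counted from the separated molecules, by 4.1 kcal/mol. Then, in electronic energy in the gas phase, the change from B3LYP-D3(BJ)/def2-SVP to ωB97X-D/6-311+G(d,p)//B3LYP-D3(BJ)/def2-SVP raises the barrier, counted from the separated molecules, by 5.9 kcal/mol.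

One question is left: where does the step lead? The path ends at the ring `CC1(C)ON(C2CC2)CN1CC#N`. The step has a -16.1 kcal/mol reaction energy at ωB97M-V/def2-TZVP//B3LYP-D3(BJ)/def2-SVP in the gas phase, in electronic energy, between the minima at the two ends of the path. The step also shows a -11.1 kcal/mol reaction energy at B3LYP-D3(BJ)/def2-SVP in the gas phase, in electronic energy, between the minima at the two ends of the path.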